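The forecaster could see the two structures, the bonds that change, the level of theory and the medium, and it could see no number from the calculation. The step as drawn is `C[C:2](/C=[C:4](/C)[O:6]N)=[C:9](C)C>>C[C:2]1([C:9](C)(C)[O:6]N)C=[C:4]1C`. In the reactant, C4 carries a methyl group and O6, and O6 carries the nitrogen. C2 carries a methyl group and a double bond to C9, which bears two further methyl groups. C2 and C4 are linked through one carbon bearing hydrogen, and a double bond joins that carbon to C4. In the product, C2, C4 and the linking carbon make up a three-membered ring that keeps this double bond, and O6 stands on C9. C4-C2 forms and C9-O6 forms, C4-O6 breaks, and C2-C9 drops to a single bond.

The forecaster reasoned that every feature of the product side would be costly. It expected a three-membered ring with a double bond and a quaternary carbon to cost stability. It also expected the reactant to give up the conjugation between its two double bonds. The forecaster argued that O6 would trade a bond to a vinylic carbon for a bond to a tertiary carbon. Donation from the oxygen into the double bond should be lost in that exchange. The forecaster concluded that the product would be much less stable than the reactant. The forecaster inferred that the barrier would carry this loss of stability. Because the product should be so much less stable, the forecaster expected the transition state to resemble the product. The ring-closing C4-C2 bond should then stand close to its final form, and C4-O6 should already be stretched. The forecaster judged that the transition state would be late.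

Now the calculation. What follows is electronic energy at B3LYP-D3(BJ)/def2-SVP in the gas phase wherever nothing else is named, with each barrier counted from the minimum at the reactant end of the path. Between the two ends of the step, the calculation arrives at a reaction energy in electronic energy between the minima at the two ends of the path at B3LYP-D3(BJ)/def2-SVP in the gas phase that comes to 34.7 kcal/mol. The saddle point connecting them carries a single imaginary frequency of 431i cm-1. The climb to it is a barrier in electronic energy above the minimum at the reactant end of the path at B3LYP-D3(BJ)/def2-SVP in the gas phase that comes to 87.1 kcal/mol. The blind forecast of 52.0 kcal/mol for the barrier in electronic energy above the minimum at the reactant end of the path at B3LYP-D3(BJ)/def2-SVP in the gas phase came out 35.1 kcal/mol too low.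

The geometry comes next, beginning with the ring bond. The optimised product end has a C4-C2 distance of 1.51 Å at the product end of the path. The saddle point has a C4-C2 distance of 2.02 Å at the transition state; the forecast of 1.90 Å for C4-C2 came out 0.12 Å too short, which counts as a hit. The bond from the oxygen to its old carbon starts from a C4-O6 distance of 1.38 Å at the reactant end of the path, and the saddle point has a C4-O6 distance of 2.17 Å at the transition state. The forecast of 2.05 Å for C4-O6 came out 0.12 Å too short, which counts as a hit. For the oxygen's new bond, the product end has a C9-O6 distance of 1.46 Å at the product end of the path, and the saddle point has a C9-O6 distance of 1.99 Å at the transition state. C9-O6 at the transition state, 1.99 Å, is shorter than C4-O6, 2.17 Å.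

The electronic side of the same structure can be read next. By bond order is meant the Wiberg bond order in the IAO basis, by charge the IAO charge. The saddle point shows C4-C2 with a bond order of 0.41 at the transition state, C9-O6 with a bond order of 0.37 and C4-O6 with a bond order of 0.32. The former double bond appears as C2-C9 with a bond order of 1.36. The migrating oxygen has a charge of -0.28 e on O6 at the reactant end of the path and a charge of -0.42 e on O6 at the transition state. Its new partner has a charge of 0.02 e on C9 at the reactant end of the path and a charge of 0.14 e on C9 at the transition state. In the motion across the barrier, of the stretching of the three forming and breaking bonds in the imaginary mode, C4-C2 makes up 58%. Along the path the bonds change in one stage, and along the path C4-O6 changes before C4-C2. C4-C2 has made 44% of its change in bond order at the transition state, and C9-O6 has made 40% of its change in bond order. C4-O6 has made 69% of its change in bond order. On average the three forming and breaking bonds stand at 51% of their change in bond order, and the blind forecast that the transition state would be late does not hold: the transition state is central.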